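`C[N:2]1[C:3](=[O:6])[C:9](=[O:8])[CH:4]=[C:1]1c1cccc(C#N)c1`

A methyl group sits on N2 and a phenyl ring with a cyano group at its meta position sits on C1, in a five-membered ring drawn as N2, C3, C9, C4 and C1; the reaction as drawn is `C[N:2]1[C:3](=[O:6])[C:9](=[O:8])[CH:4]=[C:1]1c1cccc(C#N)c1>>C/[N:2]=[C:1](\c1cccc(C#N)c1)[CH:4]=[C:9]=[O:8].[C-:3]#[O+:6]`.

As drawn, from left to right, this step is a loss of carbon monoxide from a pyrrole-2,3-dione to an imidoylketene.

The reactant carries two carbonyl groups side by side in the ring. C3 bears O6 and sits between N2 and C9, which makes it the amide carbon, while C9 bears O8 and sits between C3 and C4. C4 carries the one hydrogen on the ring and is drawn double-bonded to C1. C1 is bonded to N2, to C4 and to the aryl ring, and has no hydrogen. N2 has three carbon neighbours: the methyl carbon, C3 and C1.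

Two bonds break, N2-C3 and C3-C9, both at C3. That takes C3 and O6 out of the ring as a separate molecule of two atoms, and the five-membered ring is gone. C3-O6 rises to a triple bond, with a formal negative charge on C3 and a formal positive charge on O6. In the open chain that remains, N2-C1 rises to a double bond, C9-C4 rises to a double bond and C4-C1 drops to a single bond. N2 is now an imine nitrogen with its methyl group, C1 bears the aryl ring, C4 bears its hydrogen, and C9, with O8 attached, is the central carbon of the ketene. The cyano group has no bond that changes in the drawing.

On geometries from B3LYP-D3(BJ)/def2-SVP throughout: electronic energies in the gas phase, with barriers from the reactant at its lowest located minimum.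

Between B3LYP-D3(BJ)/def2-SVP and ωB97M-V/def2-TZVP this step's barrier moves by -1.9 kcal/mol: from 44.7 kcal/mol to 42.8 kcal/mol.

The class's own record, 84 steps computed alike: a median move of -2.6 kcal/mol, eight of ten from -3.9 kcal/mol to -1.6 kcal/mol: this step lies inside that span.

In eight of ten or more of these steps the class's median, added to the barrier at B3LYP-D3(BJ)/def2-SVP, gave the barrier at ωB97M-V/def2-TZVP to within 1.3 kcal/mol: on a next step of the class computed alike allow for that much.

Tried on this step: 42.1 kcal/mol expected, 42.8 kcal/mol found at ωB97M-V/def2-TZVP: off by 0.7 kcal/mol, inside the allowance.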